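A forecaster working blind on this step could see the structures, the bonds that change, the level and the medium. It could see no energy, length or charge from the calculation. The step is drawn as `C1C[C:3]([CH:2]=[CH2:5])=[CH:4]C1.CC(=O)[C:6]#[CH:8]>>CC(=O)[C:6]1=[CH:8][CH2:5][CH:2]=[C:3]2CCC[C@H:4]21`. The step drawn here, read from left to right, is a Diels-Alder reaction with an alkyne as the dienophile. Turning an acyl group about its bond to the alkyne carbon can give more than one saddle point, and only one of them is given here, so its barrier is not shown to be the lowest; in a check of twelve reactions of ester and ketone alkynes (b3lyp-d3bj with def2-svp, three starts each, one group turned) two or three were found, the next about as high as the lowest on ten. Partner A is `[CH2:5]=[CH:2][C:3]1=[CH:4]CCC1`, which bears C2, C3, C4 and C5, and partner B is `[CH:8]#[C:6]C(C)=O`, which bears C6 and C8.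

The drawing itself settles a good deal. In partner A, C2 and C5 form a vinyl group on C3, while C3 and C4 are joined by the double bond of the five-membered ring. In partner B, C6 and C8 are the two carbons of the triple bond; C6 carries the acetyl group and C8 a hydrogen. Going to the product, C5-C8 and C4-C6 form, C2-C3 rises to a double bond, C5-C2 and C3-C4 drop to single bonds, and C8-C6 drops to a double bond. A six-membered ring closes through C2, C3, C4, C5, C6 and C8, and it is fused to the five-membered ring at C3-C4.

The forecaster reasoned that the diene would act as the nucleophile toward the ketone-bearing alkyne. It reasoned that the acetyl group would polarize the triple bond and make C8 the electrophilic end. It judged the unsubstituted methylene end C5 to be the most nucleophilic terminus of the diene, so C5-C8 should be the clearly shorter contact at the transition state. The forecaster argued that C4-C6 would be the long contact, with substituents on both of its ends and less polarization between them. The forecaster thought that the addition should be reasonably easy, but it expected a price for bending back both alkyne substituents and for bringing the diene to its s-cis arrangement. The forecaster concluded that the saddle point would be early, with the new ring only partly developed.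

Now the calculation, taken from geometry to energy. It locates a saddle point with C5-C8 measuring 2.08 Å at the transition state. The forecast of 2.15 Å for C5-C8 was 0.07 Å too long, which counts as a hit. The same structure has C4-C6 measuring 2.61 Å. Concerning this contact, the forecast of 2.45 Å for C4-C6 was 0.16 Å too short. For comparison, the path ends with C5-C8 measuring 1.50 Å at the product end of the path and C4-C6 measuring 1.51 Å.

Lengths alone leave open how much bonding exists at the saddle point, and the charges are IAO charges and the bond orders are of Wiberg's kind, in the IAO basis, at B3LYP-D3(BJ)/def2-SVP. The optimised structure carries a C5-C8 bond order of 0.40 at the transition state and a C4-C6 bond order of 0.17. Within partner A, the same point has a C2-C3 bond order of 1.30, a C5-C2 bond order of 1.50 and a C3-C4 bond order of 1.55. Within partner B, it has a C8-C6 bond order of 2.45. Measured against the whole path, C5-C8 has made 38% of its change in bond order, and C4-C6 has made 16% of its change in bond order. The two forming bonds have made 27% of their change in bond order on average. The blind forecast that the transition state would be early holds: the saddle point is early.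

The discussion can now turn to energy, and what follows is electronic energy at ωB97M-V/def2-TZVP on geometries from B3LYP-D3(BJ)/def2-SVP in the gas phase, with each barrier counted from the separated molecules, wherever nothing else is named. Between the two ends of the step lies a -65.5 kcal/mol reaction energy at ωB97M-V/def2-TZVP//B3LYP-D3(BJ)/def2-SVP in the gas phase, in electronic energy, between the separate, relaxed molecules of the two sides. For the frontier orbitals of the two partners, the gap from the HOMO of partner B to the LUMO of partner A at B3LYP-D3(BJ)/def2-SVP, 6.7 eV, is larger than the gap from the HOMO of partner A to the LUMO of partner B at B3LYP-D3(BJ)/def2-SVP, 4.2 eV. The climb to the saddle point can be split into distortion and interaction, and the 14.3 kcal/mol of electronic energy to distort partner A, the 10.5 kcal/mol of electronic energy to distort partner B and the electronic interaction energy of -15.9 kcal/mol between them add up to the barrier of 8.9 kcal/mol in electronic energy above the separated molecules at B3LYP-D3(BJ)/def2-SVP in the gas phase. Of the two distortion terms, the electronic distortion energy of partner A at B3LYP-D3(BJ)/def2-SVP in the gas phase, 14.3 kcal/mol, is larger than that of partner B, 10.5 kcal/mol. The figure for the climb itself comes from the calculation as a 16.4 kcal/mol barrier at ωB97M-V/def2-TZVP//B3LYP-D3(BJ)/def2-SVP in the gas phase, in electronic energy, above the separated molecules. The blind forecast of 22.0 kcal/mol for the barrier in electronic energy above the separated molecules at ωB97M-V/def2-TZVP//B3LYP-D3(BJ)/def2-SVP in the gas phase was 5.6 kcal/mol too high.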